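`C[C:3](C)=[S+:4][O-:7].COC(=O)[C:9](SC)=[CH2:2]`

Two methyl groups sit on C3 of the sulfine `C[C:3](C)=[S+:4][O-:7]`, and C3 is joined by a double bond to S4, which carries a formal positive charge and bears O7 with a formal negative charge. In the alkene `[CH2:2]=[C:9](SC)C(=O)OC`, C9 carries a methylthio group and a methyl ester group, while C2, the other end of the double bond, is a methylene end with two hydrogens. The reaction as drawn is `C[C:3](C)=[S+:4][O-:7].COC(=O)[C:9](SC)=[CH2:2]>>COC(=O)[C@@:9]1(SC)[O:7][S:4][C:3](C)(C)[CH2:2]1`. The step drawn here, read from left to right, is a 1,3-dipolar cycloaddition of a sulfine (a thiocarbonyl oxide) to an alkene.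

The reacting ends of the sulfine are C3 and O7, with S4 between them; those of the alkene are C2 and C9. Two bonds form. The new bond C3-C2 joins the carbon with the two methyl groups to the methylene end, and the new bond O7-C9 joins the oxygen to the alkene carbon with the two substituents. C3-S4 drops to a single bond, and C2-C9 drops to a single bond. S4-O7 is drawn as a single bond on both sides of the reaction. No atom leaves, and the methyl groups, the methylthio group and the ester group all stay where they stood. At the saddle point of the calculation, the reacting atoms C3, S4, O7, C9 and C2 form a ring of five atoms, and the shape there is endo, with the ester carbonyl group s-cis to the reacting C2-C9 double bond.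

The product `COC(=O)[C@:9]1(SC)[CH2:2][C:3](C)(C)[S:4][O:7]1` is new in its five-membered ring of C9, O7, S4, C3 and C2, with no formal charge on S4 or O7. C9 now bears O7, C2, the methylthio group and the ester group, and it is drawn with a defined configuration.

Gas phase, electronic energies, barriers from the complex of the two partners; the geometries come from B3LYP-D3(BJ)/def2-SVP. The barriers here count from the complex to which the two molecules first bind: at B3LYP-D3(BJ)/def2-SVP it lies 13.0 kcal/mol below them, and from them the barrier would read -0.1 kcal/mol, a negative number. The depth of the complex is no sharp number here: in a double-zeta basis close partners borrow each other's basis functions, and that lowers both the complex and the transition state by a few kcal/mol against the separated molecules. The barrier of this step: 12.9 kcal/mol at B3LYP-D3(BJ)/def2-SVP; 21.0 kcal/mol at ωB97M-V/def2-TZVP; the move, +8.1 kcal/mol. The 450 steps of its class computed alike show +8.0 kcal/mol in the median for that change, eight of ten between +7.0 kcal/mol and +8.9 kcal/mol: this step lies inside that span. The barrier at B3LYP-D3(BJ)/def2-SVP with the class's median added came within 1.0 kcal/mol of the barrier at ωB97M-V/def2-TZVP in eight of ten or more of these steps: allow for as much on a next step of the class. On this step itself 12.9 kcal/mol with the median added gives 20.9 kcal/mol, 0.1 kcal/mol from the 21.0 kcal/mol at ωB97M-V/def2-TZVP: within that allowance; taken as it is, the barrier at B3LYP-D3(BJ)/def2-SVP misses that at ωB97M-V/def2-TZVP by 8.1 kcal/mol; this step is one of the 450 steps counted.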